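Take the drawing first and see what each reacting atom carries: `[CH:4]#[N+:9][S-:5].CC(C)N(C)[C:2]#[N:1]>>CC(C)N(C)[c:2]1[s:5][n:9][cH:4][n:1]1`. On the left partner, C4 carries one hydrogen and a triple bond to N9. N9 holds the formal plus charge, and S5 at the other end holds the formal minus charge. On the right partner, C2 is the cyano carbon. It sits directly on an amine nitrogen that bears a methyl group and an isopropyl group, while N1 is the bare nitrogen end of the cyano group, with nothing on it but its triple bond to C2. The step drawn here, read from left to right, is a 1,3-dipolar cycloaddition of a nitrile sulfide to a nitrile.

Nothing leaves in this step: every atom of both partners turns up again in the product, `CC(C)N(C)[c:2]1[n:1][cH:4][n:9][s:5]1`. That product has a five-membered ring, and the amine nitrogen hangs off it with its methyl and isopropyl groups still in place. Two bonds form, C4-N1 and S5-C2. Reading round the ring, C2 is joined to S5, S5 to N9, N9 to C4, C4 to N1, and N1 back to C2. The hydrogen stays on C4. C4-N9 and N1-C2 are drawn as triple bonds on the left and as ring bonds on the right.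

Before any figures, the ground rules. Here barriers are counted from the complex of the two partners; unless something else is named they are given in electronic energy, in the gas phase, at B3LYP-D3(BJ)/def2-SVP. Throughout, charges are IAO charges and bond orders are Wiberg bond orders in the IAO basis.

Where does the transition state lie? The transition state lies at 21% of the stretch of the path in which the bonds change. How high is that point? The calculation gives a barrier of 13.5 kcal/mol in electronic energy above the complex of the two partners at B3LYP-D3(BJ)/def2-SVP in the gas phase. Beside it stands a barrier of 15.6 kcal/mol in electronic energy above the complex of the two partners at ωB97M-V/def2-TZVP//B3LYP-D3(BJ)/def2-SVP in the gas phase. And how far have the bond changes come there? Judged by how far the bond changes have come at the transition state, 21% on average (under 40% early, over 60% late), the transition state is early; the per cent of the stretch says where it lies on the way, which is another measure. Which of the two new bonds has come further at that saddle point? C4-N1 is further along than S5-C2 at the transition state.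

Keep an eye on C4-N1 and S5-C2 at the next point on the path. At 25% of the stretch of the path in which the bonds change the electronic energy at B3LYP-D3(BJ)/def2-SVP in the gas phase is 12.9 kcal/mol above the complex of the two partners, with C4-N1 at 1.81 Å (bond order 0.52), S5-C2 at 3.05 Å (0.16).

Do the two new bonds change together, or one after the other? Along the path C4-N1 changes before S5-C2. Along the path the bonds change in one stage. At what points on the path does each new bond reach its midpoint? C4-N1 is half changed at 30% of the stretch of the path in which the bonds change, and S5-C2 is half changed at 63% of that stretch.

Now go to S5 and C2, the pair that closes the ring, and look at C4-N1 alongside it. At 99% of the stretch of the path in which the bonds change the electronic energy at B3LYP-D3(BJ)/def2-SVP in the gas phase is 36.3 kcal/mol below the complex of the two partners, with C4-N1 at 1.37 Å (bond order 1.23), S5-C2 at 1.90 Å (1.00). The point at 99% of that stretch is not the path's end: its energy stands 14.3 kcal/mol above the minimum at the product end of the path. For the step as a whole, the calculation arrives at a -50.6 kcal/mol reaction energy in electronic energy between the minima at the two ends of the path at B3LYP-D3(BJ)/def2-SVP in the gas phase.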